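In `CC(C)[S@@:6](=O)[O:7][C:9](C)(C)[C:5]#[CH:1]>>CC(C)[S@:6](=O)([CH:1]=[C:5]=[C:9](C)C)=[O:7]`, C1-S6 has to be made and C9-O7 has to be broken. The step drawn here, read from left to right, is a [2,3] rearrangement of a propargyl sulfinate to an allenyl sulfone. In the propargyl sulfinate, S6 carries an isopropyl group, a doubly bonded oxygen and the singly bonded O7, and O7 links the sulfur to C9. C9 bears two methyl groups and the alkyne carbon C5, and C5 is triply bonded to the terminal carbon C1, which carries one hydrogen. C1-C5 drops from a triple to a double bond, C5-C9 rises to a double bond, and O7-S6 rises to a double bond. At the saddle point, C1, C5, C9, O7 and S6 form a ring of five atoms. In the allenyl sulfone, C1, C5 and C9 make up a chain of cumulated double bonds, with C5 in its middle bearing no substituent, the two methyl groups at the C9 end, and the hydrogen at the C1 end. S6 has four neighbours there: the isopropyl carbon, C1 and two doubly bonded oxygens, O7 among them. The geometries are those optimised in the gas phase, and a solvent model enters by single-point energies on them; each barrier stands above the reactant at its lowest located minimum; one level serves throughout, B3LYP-D3(BJ)/def2-SVP, and the energies are electronic. This step has a barrier of 30.3 kcal/mol in the gas phase and one of 29.3 kcal/mol in a conductor-like polarizable continuum model of toluene; that makes a shift of -1.0 kcal/mol. Across the 79 steps counted in this class, the barrier shifts by a median of -1.0 kcal/mol, in eight of ten steps by -1.6 kcal/mol to -0.7 kcal/mol; this step belongs to those counted and lies within that span. When a further step of the class is taken up, the class's rule gives that step's barrier in the conductor-like model of toluene as the one in the gas phase less 1.0 kcal/mol; the margin on that is 0.6 kcal/mol, the span's greatest distance from the median; the margin is as wide as the shift scatters in the class and says nothing of a model's accuracy; more than half of the median shift is margin here (0.6 kcal/mol of 1.0 kcal/mol): the direction carries to a further step, the size much less so. For the step at hand, 30.3 kcal/mol less 1.0 kcal/mol gives 29.3 kcal/mol, the very value computed in the conductor-like model of toluene, to the tenth; without the 1.0 kcal/mol of the rule the gap is 1.0 kcal/mol.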